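The drawing to work from is `CC(=O)[CH:5]=[N+:4]=[N-:9].CN(C)C(=O)[C:3]#[CH:2]>>CC(=O)[C@H:5]1[N:4]=[N:9][C:3](C(=O)N(C)C)=[CH:2]1`. An acetyl group sits on C5, which also keeps one hydrogen and is joined to N4 and through it to the end nitrogen N9. On the alkyne, the dimethylamide group sits on C3 and C2 carries only a hydrogen. The new bonds are C5-C2 and N9-C3, and a five-membered ring closes.

As drawn, from left to right, this step is a 1,3-dipolar cycloaddition of a diazo compound to an alkyne.

The forecaster reasoned that the acetyl group would pull electron density out of the diazo unit and make it a weaker nucleophile. It reasoned that the dimethylamide group would make the alkyne an electron-poor partner. The forecaster expected a weaker match between two electron-poor partners and a wider orbital gap, and it reasoned that this would push the barrier up against the simplest diazo-alkyne case. The forecaster judged the drawn orientation natural and expected no extra penalty from it. For the energy of the whole step, the forecaster expected a strongly downhill result from turning a carbon-carbon pi bond and the cumulated diazo pi system into two sigma bonds. It expected the lost conjugation between the acetyl group and C5 and the kind of ring formed to trim some of that gain.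

Now for the numbers themselves. The level is ωB97M-V/def2-TZVP//B3LYP-D3(BJ)/def2-SVP in the gas phase, the energies are given in electronic energy and a barrier is counted from the separated molecules, unless something else is named. The calculation finds a barrier of 14.4 kcal/mol in electronic energy above the separated molecules at ωB97M-V/def2-TZVP//B3LYP-D3(BJ)/def2-SVP in the gas phase for this step. The blind forecast of 17.0 kcal/mol for the barrier in electronic energy above the separated molecules at ωB97M-V/def2-TZVP//B3LYP-D3(BJ)/def2-SVP in the gas phase came out 2.6 kcal/mol too high.

The zero-point correction gives a barrier of 15.3 kcal/mol in electronic energy with zero-point energy above the separated molecules at ωB97M-V/def2-TZVP//B3LYP-D3(BJ)/def2-SVP in the gas phase. Enthalpy comes next, with a barrier of 14.9 kcal/mol in enthalpy above the separated molecules at ωB97M-V/def2-TZVP//B3LYP-D3(BJ)/def2-SVP in the gas phase. Free energy brings us to a barrier of 27.8 kcal/mol in free energy (harmonic, 1 atm) above the separated molecules at ωB97M-V/def2-TZVP//B3LYP-D3(BJ)/def2-SVP in the gas phase.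

The treatment of low modes after Grimme gives each vibration an entropy between that of a harmonic oscillator and that of a free rotor, closer to the rotor the softer the vibration, while zero-point energy and enthalpy stay harmonic. That treatment gives a barrier of 28.9 kcal/mol in free energy (low modes after Grimme, 1 atm) above the separated molecules at ωB97M-V/def2-TZVP//B3LYP-D3(BJ)/def2-SVP in the gas phase. Changing the standard state leaves a barrier of 27.0 kcal/mol in free energy (low modes after Grimme, 1 M) above the separated molecules at ωB97M-V/def2-TZVP//B3LYP-D3(BJ)/def2-SVP in the gas phase. The harmonic treatment at that standard state gives a barrier of 25.9 kcal/mol in free energy (harmonic, 1 M) above the separated molecules at ωB97M-V/def2-TZVP//B3LYP-D3(BJ)/def2-SVP in the gas phase.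

Where does the count start? The two partners can also meet as a complex, and that zero gives a barrier of 21.8 kcal/mol in electronic energy above the complex of the two partners at ωB97M-V/def2-TZVP//B3LYP-D3(BJ)/def2-SVP in the gas phase. In free energy the same zero gives a barrier of 23.4 kcal/mol in free energy (low modes after Grimme, 1 atm) above the complex of the two partners at ωB97M-V/def2-TZVP//B3LYP-D3(BJ)/def2-SVP in the gas phase. Counted from the complex of the two partners the barrier in electronic energy at B3LYP-D3(BJ)/def2-SVP in the gas phase is 9.4 kcal/mol higher than counted from the separated molecules. Keep basis-set superposition in mind: with a double-zeta basis, partners that sit close use each other's basis functions, so the complex and the saddle point both come out a few kcal/mol too low relative to the separated molecules.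

Last comes where the step leads. The path ends with a reaction energy that comes to -41.6 kcal/mol in electronic energy between the minima at the two ends of the path at ωB97M-V/def2-TZVP//B3LYP-D3(BJ)/def2-SVP in the gas phase. The same two minima also give a reaction energy that comes to -37.6 kcal/mol in electronic energy between the minima at the two ends of the path at B3LYP-D3(BJ)/def2-SVP in the gas phase. The free molecules show a reaction energy that comes to -48.9 kcal/mol in electronic energy between the separate, relaxed molecules of the two sides at ωB97M-V/def2-TZVP//B3LYP-D3(BJ)/def2-SVP in the gas phase. The blind forecast of -35.0 kcal/mol for the reaction energy in electronic energy between the separate, relaxed molecules of the two sides at ωB97M-V/def2-TZVP//B3LYP-D3(BJ)/def2-SVP in the gas phase came out 13.9 kcal/mol too high.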